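`F[C:4]([CH:2]=[CH2:8])=[CH2:1].c1coc([CH:7]=[S:9])n1`

What does the exchange of one halogen on C4 change in a ring closure between a diene and a thioaldehyde: the barrier alone, or the transition state as well?

The fluoro member is drawn as `F[C:4]([CH:2]=[CH2:8])=[CH2:1].c1coc([CH:7]=[S:9])n1>>F[C:4]1=[CH:2][CH2:8][C@H:7](c2ncco2)[S:9][CH2:1]1`. The bromo member has the same thioaldehyde, `[S:9]=[CH:7]c1ncco1`, with the oxazole ring on C7, and differs in one group, its diene being `[CH2:8]=[CH:2][C:4](=[CH2:1])Br`. In both, two bonds form, C8-C7 and C1-S9, and a six-membered ring closes. C4-C1 drops to a single bond, C8-C2 drops to a single bond, C7-S9 drops to a single bond and C2-C4 rises to a double bond.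

The halogen stands on C4, an atom that keeps its neighbours and gains no new sigma bond. C4 is bonded directly to C1, one end of the new bond C1-S9, while C8, one end of the new bond C8-C7, lies two bonds away. Does a group in that position alter the barrier, and by how much? Does it act on the bond beside it, on the remote one, or on both?

The setting, unless another is named: electronic energy, ωB97M-V/def2-TZVP//B3LYP-D3(BJ)/def2-SVP, the gas phase, with a barrier measured from the separated molecules. On the barrier itself, from the fluoro member to the bromo member the barrier in electronic energy above the separated molecules at ωB97M-V/def2-TZVP//B3LYP-D3(BJ)/def2-SVP in the gas phase goes down by 1.3 kcal/mol, from 8.9 kcal/mol to 7.6 kcal/mol.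

Now the two transition states, where the reacting atoms form a ring of six atoms, endo in each member. The charges are IAO charges and the bond orders are of Wiberg's kind, in the IAO basis, at B3LYP-D3(BJ)/def2-SVP. In the calculation, the transition state is early in both members.

How far has C1-S9 come in each member, the bond beside the halogen-bearing carbon? How far has C8-C7 come, and what charges sit on C8, C7 and S9? Across the pair, the two members are about the same in the share of its change in bond order that C8-C7 has made, the share of its change in bond order that C1-S9 has made, the charge on C8, the charge on C7 and the charge on S9, all at the transition state.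

The charge on C1 remains, the atom bonded directly to C4. The charge on C1 at the transition state of the fluoro member, -0.30 e, is more negative than that at the transition state of the bromo member, -0.26 e.

The step ends at the rings `F[C:4]1=[CH:2][CH2:8][C@H:7](c2ncco2)[S:9][CH2:1]1` and `Br[C:4]1=[CH:2][CH2:8][C@H:7](c2ncco2)[S:9][CH2:1]1`, where the halogen stands on C4 and the sulfur atom links C1 and C7. How do the two ends of the step compare in energy? The reaction energy in electronic energy between the separate, relaxed molecules of the two sides at ωB97M-V/def2-TZVP//B3LYP-D3(BJ)/def2-SVP in the gas phase for the bromo member, -44.5 kcal/mol, is lower than that for the fluoro member, -42.7 kcal/mol.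

A final look goes to the barriers from the method that produced the geometries. The barrier in electronic energy above the separated molecules at B3LYP-D3(BJ)/def2-SVP in the gas phase for the fluoro member, 4.1 kcal/mol, is higher than that for the bromo member, 2.5 kcal/mol.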